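`CC(C)=[C:1](N)[CH2:2][C-:3]=[NH2+:8]`

C1 of the reactant bears an amino group and a double bond to a carbon with two methyl groups, C2 next to it is a methylene group, and C3 on the other side of C2 has C2 and N8 as its two neighbours: `CC(C)=[C:1](N)[CH2:2][C-:3]=[NH2+:8]>>CC(C)=[C:1](N)[C:3]([NH2:8])=[CH2:2]`. In this step, as in every member of its class, a carbon-carbon bond forms, a carbon-carbon bond breaks, a carbon-carbon single bond becomes a double bond and a carbon-nitrogen double bond becomes a single bond; the members are steps that start from one molecule, all from a public data set and recomputed here. Membership goes by the changing bonds and by which of them share an atom, not by what else the molecule bears; the largest member has 9 non-hydrogen atoms. The reactant is an open chain with no net charge. C3 carries a formal negative charge and no hydrogen, and N8, doubly bonded to C3, carries a formal positive charge and two hydrogens. C1 and C3 share no bond in the reactant, and C2 is the one atom linking them. In the step, C1-C3 forms and C1-C2 breaks. C3-N8 drops to a single bond, and C3-C2 rises to a double bond. At the saddle point C1, C2 and C3 form a three-membered ring, and N8 lies outside it. The product is an uncharged diene in which C3 stands between C1 and C2 and bears N8 as an amino group, C2 is a terminal methylene carbon, and C1 bears C3 in place of C2. The two barriers told here count from the minimum at the reactant end of the path; in this class one molecule passes through the saddle point; all at B3LYP-D3(BJ)/def2-SVP in the gas phase, the geometries and harmonic frequencies too. Vibrations keep half a quantum each even at absolute zero: the zero-point energy; its change on the way to the saddle point goes into the barrier. The electronic barrier of this step, 33.3 kcal/mol, becomes 31.9 kcal/mol with zero-point energy: the correction amounts to -1.4 kcal/mol. 114 steps of the class are counted: their median correction is -1.7 kcal/mol, and four of five run from -2.2 kcal/mol to -1.3 kcal/mol; this step's correction lies inside that range. A margin of 0.5 kcal/mol around the electronic barrier less 1.7 kcal/mol took in at least four in five of these steps: keep it for a further step. For this step the median correction gives 31.6 kcal/mol, the computed barrier 31.9 kcal/mol: a gap of 0.3 kcal/mol, inside the margin.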